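`CC[N+:1](=[CH2:7])[O-:4].FC(F)(F)[C:6]#[CH:2]`

Find C7-C6 and O4-C2 in this reaction, the two bonds to be made, and then C7-N1 and C6-C2, the two multiple bonds to be reduced by one: `CC[N+:1](=[CH2:7])[O-:4].FC(F)(F)[C:6]#[CH:2]>>CC[N:1]1[CH2:7][C:6](C(F)(F)F)=[CH:2][O:4]1`. As drawn, from left to right, this step is a 1,3-dipolar cycloaddition of a nitrone to an alkyne.

What are you starting from? The molecule on the left is the nitrone `[CH2:7]=[N+:1]([O-:4])CC`. Its N1 carries the formal positive charge, an ethyl group, a double bond to the methylene carbon C7 and a single bond to O4, and O4 carries the formal negative charge. Its partner is the terminal alkyne `[CH:2]#[C:6]C(F)(F)F`. There C6 bears the trifluoromethyl group, C2 bears a hydrogen, and a triple bond joins the two carbons.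

Which end of the alkyne meets which end of the nitrone? Read the labels and you have it. The methylene carbon C7 meets C6, the carbon with the trifluoromethyl group, and C7-C6 is a new bond. The oxygen O4 meets C2, the carbon with the hydrogen, and O4-C2 is the second new bond.

And the multiple bonds? C7-N1 drops to a single bond, and the two formal charges are gone from the drawing. C6-C2, a triple bond on the left, stands as a double bond on the right.

What is new on the right is a neutral five-membered ring, in which N1 keeps its ethyl group and bonds to both C7 and O4, while O4 links N1 to C2. At the saddle point the reacting atoms form a ring of five atoms.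

The geometries come from B3LYP-D3(BJ)/def2-SVP; the barriers, electronic energies in the gas phase, count from the complex of the two partners. The two molecules first bind to a complex that lies 8.7 kcal/mol below them at B3LYP-D3(BJ)/def2-SVP; from the separated molecules the saddle point stands at 1.3 kcal/mol: the barriers here count from the complex, where the climb starts. The depth of the complex is no sharp number here: in a double-zeta basis close partners borrow each other's basis functions, and that lowers both the complex and the transition state by a few kcal/mol against the separated molecules. This step's barrier is 10.0 kcal/mol at B3LYP-D3(BJ)/def2-SVP and 12.3 kcal/mol at B3LYP-D3(BJ)/def2-TZVP: it moves by +2.3 kcal/mol. Of its class 230 steps are computed alike: for them that move has a median of +2.1 kcal/mol, and eight of ten lie between +1.3 kcal/mol and +2.6 kcal/mol: this step lies inside that span. In eight of ten or more of these steps the class's median, added to the barrier at B3LYP-D3(BJ)/def2-SVP, gave the barrier at B3LYP-D3(BJ)/def2-TZVP to within 0.8 kcal/mol: on a next step of the class computed alike allow for that much. On this step itself 10.0 kcal/mol with the median added gives 12.1 kcal/mol, 0.2 kcal/mol from the 12.3 kcal/mol at B3LYP-D3(BJ)/def2-TZVP: within that allowance; taken as it is, the barrier at B3LYP-D3(BJ)/def2-SVP misses that at B3LYP-D3(BJ)/def2-TZVP by 2.3 kcal/mol; this step is one of the 230 steps counted.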